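`[CH2:6]=[N+:2]=[N-:1].C[Si](C)(C)C[C:4]#[CH:5]`

Let us look at what has to change. We have two bonds to make, C6-C4 and N1-C5, and the labels on our board are those of `[CH2:6]=[N+:2]=[N-:1].C[Si](C)(C)C[C:4]#[CH:5]>>C[Si](C)(C)C[C:4]1=[CH:5][N:1]=[N:2][CH2:6]1`. On the left, C6 is a methylene carbon double-bonded to N2, N2 carries the formal positive charge, and the terminal N1 carries the formal negative charge. On the right, C4 and C5 are joined by a triple bond. C5 is the terminal carbon with its hydrogen, and C4 bears a methylene group whose carbon carries the silicon with its three methyl groups.

The drawing asks for two further changes: C6-N2 drops to a single bond, and C4-C5 goes from a triple bond to a double bond. In the drawn product, C5 is bonded to N1, N1 is double-bonded to N2, N2 is bonded to C6, and C6 is bonded to C4. That gives a ring of five atoms, and the silicon-bearing side chain sits on C4.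

The step drawn here, read from left to right, is a 1,3-dipolar cycloaddition of a diazo compound to an alkyne.

We need the ground rules for our numbers. For the energies, barriers are counted from the complex of the two partners; unless something else is named they are given in electronic energy, in the gas phase, at B3LYP-D3(BJ)/def2-SVP. For the bonds, charges are IAO charges and bond orders are Wiberg bond orders in the IAO basis.

Now we walk the path from the reactant end, keeping C6-C4 and N1-C5 in view. Where does the transition state lie? The transition state is reached at 30% of the stretch of the path in which the bonds change. What do the two new bonds look like at that point? 30% of the way along the stretch of the path in which the bonds change the electronic energy at B3LYP-D3(BJ)/def2-SVP in the gas phase lies 20.4 kcal/mol above the complex of the two partners; C6-C4 measures 2.24 Å (bond order 0.31), N1-C5 measures 2.32 Å (0.26).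

What does the climb to that saddle point cost? The climb comes out as a barrier of 20.4 kcal/mol above the complex of the two partners, in electronic energy at B3LYP-D3(BJ)/def2-SVP in the gas phase. Beside it stands a barrier of 22.6 kcal/mol above the complex of the two partners, in electronic energy at ωB97M-V/def2-TZVP//B3LYP-D3(BJ)/def2-SVP in the gas phase.

How far have the two forming bonds come at the saddle point? Early or late is judged here by the bond orders: on average the two forming bonds have come 27% of their way at the transition state (early under 40%, late over 60%), which makes it early; the place on the way, in per cent of the stretch, is a second measure. The path runs in one stage.

We turn again to C6-C4 and N1-C5, now on the other side of the barrier. 99% of the way along the stretch of the path in which the bonds change the electronic energy at B3LYP-D3(BJ)/def2-SVP in the gas phase lies 41.9 kcal/mol below the complex of the two partners; C6-C4 measures 1.51 Å (bond order 1.00), N1-C5 measures 1.56 Å (1.02). At 99% of that stretch the path is not yet at its end: the energy there lies 7.0 kcal/mol above the minimum at the product end of the path. The calculation gives a reaction energy of -48.9 kcal/mol between the minima at the two ends of the path, in electronic energy at B3LYP-D3(BJ)/def2-SVP in the gas phase.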